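`[Pd+:5](<-[OH:2][B-:1](O)(O)[c:3]1ccc(F)cc1)([c:6]1ccc(NC(=O)NC2CCN(CC2)C)c(c1S(C(C)C)(=O)=O)O)<-[P:4](C(C)(C)C)(C(C)(C)C)C(C)(C)C`

Two aryl groups meet here: the fluorophenyl ring sits on boron through C3, and the ring that carries the urea, the sulfonyl group and the hydroxy group sits on palladium through C6. Here is the step: `[Pd+:5](<-[OH:2][B-:1](O)(O)[c:3]1ccc(F)cc1)([c:6]1ccc(NC(=O)NC2CCN(CC2)C)c(c1S(C(C)C)(=O)=O)O)<-[P:4](C(C)(C)C)(C(C)(C)C)C(C)(C)C>>[Pd:5]([c:3]1ccc(cc1)F)(<-[OH:2][B:1](O)O)([c:6]1c(S(=O)(=O)C(C)C)c(c(cc1)NC(NC1CCN(C)CC1)=O)O)<-[P:4](C(C)(C)C)(C(C)(C)C)C(C)(C)C`

What happens here is an aryl transfer from boron to palladium (a transmetalation). Where do the figures in this account come from? The source of both energies and geometries is OrbMol v2, a neural network potential. What else sits on the metal? P4 belongs to tri-tert-butylphosphine. B1 holds three oxygens and C3, and one of those oxygens, O2, gives both its electrons to Pd5. After the arrow, B1 holds its three oxygens alone, and O2 still gives both electrons to Pd5. Look again at C3 before the arrow. The drawing leaves it out, but C3 bridges B1 and Pd5 from the start. How far does the calculation reach? Only this step of the coupling was computed, starting from the bound boronate.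

The forecaster saw only the drawing and read Pd5 as a cationic, T-shaped centre, strongly electrophilic, with a weakly held O2. It took B1 for an electron-rich, four-coordinate borate whose carbon C3 was nucleophilic enough to need no prior activation, and it judged that the contact between C3 and Pd5 had already paid for most of the reorganisation. What remained, in its view, was a four-membered shift through Pd5, O2, B1 and C3, with B1 sliding away from C3 and flattening towards a neutral boric acid. It reasoned that the collapse of charge separation between cationic metal and anionic borate in the gas phase made the step clearly downhill. It took back some of that gain, as C3 ended opposite the phosphine, the two aryl groups crowded each other beside the tert-butyl groups and the sulfonyl group, and the boric acid stayed only weakly held through O2. It therefore settled on a modest barrier and an early saddle point, with the forming bond still somewhat longer than its final value and the breaking bond only moderately stretched.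

Now turn to the calculation. How is the energy counted? Gas-phase electronic energy is meant, measured from the first minimum, unless noted. The path climbs to a saddle point 9.7 kcal/mol above the start in electronic energy. One initial conformer stands behind the barrier. How did the forecast do on this barrier? The guess of 10.0 kcal/mol for the barrier in electronic energy was 0.3 kcal/mol too high. The calculation also gives 8.7 kcal/mol as the free energy of activation at 298 K (Grimme's treatment of low modes). You can read off 18.1 kcal/mol in electronic energy for the reverse step as well. Where does the path end? The step ends 8.4 kcal/mol below its start in electronic energy. In free energy at 298 K the end lies at -9.3 kcal/mol against the start. And the forecast for this end point? On end minus start in electronic energy the forecaster gave -16.0 kcal/mol, which is 7.6 kcal/mol too low. What stands behind these energies? The potential approximates ωB97M-V in def2-TZVPD.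

Now follow the atoms. What changes in the bonding? The bond Pd5-C3 is completed, and C3-B1 is lost. How does the new bond develop? Before the step Pd5-C3 is 2.41 Å, at the transition state 2.14 Å, after the step 2.03 Å. On the forming bond at the transition state the forecaster gave 2.22 Å, which is 0.08 Å too long. How far has carbon left boron at the transition state? C3-B1 passes from 1.65 Å before the step to 2.02 Å in the transition state. The forecast of 1.82 Å for the breaking bond at the saddle point was 0.20 Å too short. What does boron do meanwhile? The total of the angles between the oxygens at B1 is 329° before the step, 344° at the saddle and 360° after the step. How are the atoms arranged on the metal? Around Pd5, C3 faces P4 and O2 faces C6 in the transition structure. At the saddle point the angle C6-Pd5-C3 comes to 87°; it is 97° before the step and 84° after the step. The angle C6-Pd5-O2 goes from 161° through 160° in the transition structure to 159°. And the bond to the other aryl group? Pd5-C6 goes from 1.97 Å through 1.98 Å at the transition state to 1.97 Å.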